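The ring of atoms in which the bonds change can be picked out of the reaction as drawn: `N#Cc1ccc([N:5]=[N+:8]=[N-:9])cc1.C/[CH:3]=[CH:2]/C=O>>C[C@@H:3]1[N:5](c2ccc(C#N)cc2)[N:8]=[N:9][C@H:2]1C=O`. As drawn, from left to right, this step is a 1,3-dipolar cycloaddition of an azide to an alkene. At the saddle point the reacting atoms form a ring of five atoms: N5, N8 and N9 from the azide, C3 and C2 from the alkene.

Take the azide partner, `N#Cc1ccc([N:5]=[N+:8]=[N-:9])cc1`. A benzene ring carries the azide chain on one carbon and a cyano group on the carbon opposite. N5 is the nitrogen bonded to the benzene ring. N8 is the middle nitrogen, drawn with a formal plus charge. N9 is the end nitrogen, drawn with a formal minus charge and bonded to N8 alone.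

The other partner, `C/[CH:3]=[CH:2]/C=O`, is crotonaldehyde, a chain of four carbons. C3 and C2 are the two carbons of its alkene. C3 bears a methyl group and one hydrogen. C2 bears an aldehyde group and one hydrogen, and the aldehyde carbon is bonded directly to C2. As drawn, the methyl group and the aldehyde group stand trans across the alkene.

Now the changes, read off the drawings. N5-C3 forms, joining the nitrogen that carries the benzene ring to the carbon that carries the methyl group. N9-C2 forms, joining the end nitrogen to the carbon that carries the aldehyde group. Those two new bonds close the ring. N5-N8 drops to a single bond. C3-C2 drops to a single bond. N8-N9 is drawn as a double bond on both sides of the arrow. Every pair of atoms bonded in the two partners stays bonded in the drawn product.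

That product is the triazoline `C[C@H:3]1[C@H:2](C=O)[N:9]=[N:8][N:5]1c1ccc(C#N)cc1`. N5 holds three bonds, to the benzene ring, to C3 and to N8. N9 is bonded to N8 and C2. The formal charges of the azide are gone from the drawing. C3 keeps its methyl group and C2 keeps its aldehyde group, and both carbons are drawn as stereocentres. The cyano group and the carbon-oxygen double bond of the aldehyde stand in the product as they stood in the partners.

How far a bond has come means the share that it has made of its change in Wiberg bond order between the path's two ends; energies are electronic, at B3LYP-D3(BJ)/def2-SVP, in the gas phase, counted from the complex of the two partners. 17.5 kcal/mol up to the saddle point, -18.6 kcal/mol from end to end of the path. The saddle point in numbers: N5-C3 2.10 Å (bond order 0.35) and N9-C2 2.20 Å (bond order 0.32). On the mean the two forming bonds have come 35% of their way at the saddle point; the 434 steps of its class computed alike show a median of 35%, eight of ten between 26% and 39%: this step lies inside that span. Cut in two at their median reaction energy, -21.0 kcal/mol, these steps part so: the more downhill half has its saddle points at a median of 34%, the other half at 37%: in this class the bonds have come less far at the saddle points of the more downhill steps; this step is of the less downhill half. Three classes, computed alike and ordered by their median reaction energies, each with that median and, behind it, the median of how far the bonds have come at its saddle points: 149 steps of the kind a 1,3-dipolar cycloaddition of a nitrile imine to an alkyne: -107.9 kcal/mol, 15%; this step's own class, 434 steps: -21.0 kcal/mol, 35%; 67 steps of the kind a [1,7]-sigmatropic hydrogen shift: -3.7 kcal/mol, 49%.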